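`[BH3-:4][NH3+:6].COC[C:1](c1ccncc1)=[O:5]>>[BH2:4][NH2:6].COC[C@@H:1](c1ccncc1)[OH:5]`

`[BH3-:4][NH3+:6].COC[C:1](C(C)C)=[O:5]>>[BH2:4][NH2:6].COC[C@@H:1](C(C)C)[OH:5]`

The two reactions shown share their class: either one, taken from left to right as drawn, is a transfer of two hydrogens from an amine borane to a carbonyl group.

The single change between the two structures is the group on C1: a 4-pyridyl ring in the 4-pyridyl member, an isopropyl group in the isopropyl member. In both members the left-hand side holds two molecules: the amine borane, with boron B4 and nitrogen N6 each bearing three hydrogens and a formal charge, negative on B4 and positive on N6, and a ketone whose carbonyl group joins C1 to O5. The right-hand side also holds two molecules: an uncharged compound in which B4 and N6 each bear two hydrogens, and an alcohol with a stereocentre at C1. The right-hand side has two bonds that the left-hand side lacks, H6-O5 and H4-C1. Two bonds of the left-hand side are gone, H6-N6 and B4-H4. C1-O5 drops to a single bond. The changed group sits on C1 itself on both sides. It is bound there through the ring carbon opposite the ring nitrogen in the 4-pyridyl member, and through the carbon that bears the two methyl groups in the isopropyl member.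

The level B3LYP-D3(BJ)/def2-SVP and the gas phase are common to the four reaction energies; both reaction energies are defined alike: the difference between the separate, relaxed molecules of the two sides, with the left-hand side subtracted; the four numbers rest on the structures optimised at B3LYP-D3(BJ)/def2-SVP, on which the harmonic frequencies are computed at the same level; reaction energies are ranked with their signs, the more negative being the lower, and not ranked at 1.0 kcal/mol or less apart; a molecule's zero-point-corrected energy takes in, beside the electronic energy, the energy that its harmonic vibrations keep at absolute zero.

The 4-pyridyl member has a reaction energy of -21.5 kcal/mol in electronic energy, the isopropyl member one of -20.9 kcal/mol: too close to call, the difference being 0.6 kcal/mol.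

In the zero-point-corrected energy, -20.3 kcal/mol is computed as the reaction energy of the 4-pyridyl member, -19.2 kcal/mol as that of the isopropyl member; the two differ by 1.1 kcal/mol, with the 4-pyridyl member the lower.

The isopropyl member's reaction energy less the 4-pyridyl member's equals the energy of an exchange on paper, in which the isopropyl member's reaction runs forwards and the 4-pyridyl member's backwards.

From electronic energy to the zero-point-corrected energy, +1.2 kcal/mol is the shift of the 4-pyridyl member's reaction energy and +1.7 kcal/mol that of the isopropyl member's; the difference reads +0.6 kcal/mol in electronic energy and +1.1 kcal/mol in the zero-point-corrected energy and so changes by 0.5 kcal/mol.

From 249 reactions of this class 271 pairs were formed and counted: signs aside, the median is 1.5 kcal/mol for a reaction energy's shift and 0.2 kcal/mol for a difference's change, and 0.4 kcal/mol bounds the change in eight pairs out of ten; for the 198 pairs that can be ranked in electronic energy, the ranking in the zero-point-corrected energy is the same in 186, reversed in none and too close to call in 12; this pair is one of the pairs counted for the class.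

If a pair is a new one of this class, take the difference as it stands in electronic energy and use that value in the zero-point-corrected energy: eight pairs out of ten stay within 0.4 kcal/mol; in 186 of the 198 ranked pairs the lower member stays the same; single reaction energies are shifted at least twice as much, 1.5 kcal/mol against 0.2 kcal/mol in the median; the counts compare one setting with the other and give no verdict on the harmonic treatment.

In this pair the difference changes by 0.5 kcal/mol, outside the rule's 0.4 kcal/mol; the call is too close in electronic energy; in the zero-point-corrected energy the lower reaction energy belongs to the 4-pyridyl member.

How often such an estimate holds was counted on some computed cases of the class; for further cases it may hold less often.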